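The ring stays the same on both sides of the step. Its fluorine, its benzyloxy group and its ethyl amide keep their seats. Here is the drawing.

`[cH:5]1cc(C(NCC)=O)c(F)c(OCc2ccccc2)[c:6]1[NH:3][C:1]([CH3:2])=[O:7]`

The moving part is C1-N3. I see O7 and the methyl C2 on C1, and I see H3 and the ring carbon C6 on N3.

No bond forms or breaks: this is a turn about the bond from carbon to nitrogen of an N-aryl amide.

I keep one source for all my numbers.

Geometries and energies were computed with OrbMol v2 (a neural network potential).

The forecaster, with only the drawing and the motion in hand, took the start for the ordinary amide arrangement, with C6 on the side of O7 and H3 pointing away, almost planar and with the ring sharing in the conjugation. It counted weak contacts as extra stability there, from H3 to the neighbouring benzyloxy oxygen and from O7 to the ring hydrogen on C5. It reasoned that after the turn H3 would lie beside O7 and the ring would face the methyl C2, and that the clash would force the ring out of the amide plane, costing the conjugation and the contacts. The ether neighbour and the crowded ring edge pushed that cost above what a simple anilide pays. At the saddle it pictured broken amide resonance and a pyramidal N3 whose lone pair leaned towards the ring. It held that anilides turn more easily than alkyl amides, as the ring already shares that lone pair, and that the electron-poor ring sharpened the competition, while the lost hydrogen contact and the bare gas phase added cost back, though it was mistaken about the gas phase, where amides generally turn more easily than in solution. For the axis it pictured C1-N3 stretching to almost a single bond.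

I turn to the calculation now. The side of O7 is held by C6 before the turn and by H3 after the turn. The torsion O7-C1-N3-H3 runs from about -175° through 76° in the transition structure to about 15°. The torsion angle O7-C1-N3-C6 is about -5° before the turn, -71° in the transition state and about 170° after the turn. At the saddle point both groups on N3 lean toward O7, one on each face of the carbonyl plane.

I watch the hinge next. C1-N3 moves from 1.37 Å before the turn to 1.44 Å at the transition state and to 1.38 Å after the turn. The total of the bond angles around N3 goes from 359° before the turn to about 350° in the transition structure and to 356° after the turn. Then I check the atoms on C1. C1-O7 is 1.21 Å before the turn, 1.20 Å at the saddle point and 1.21 Å after the turn. C1-C2 is 1.50 Å at the saddle, against 1.51 Å before the turn and 1.51 Å after the turn. C6-N3 turns as well on the way. The tilt about C6-N3, counted from flat, goes from about 15° before the turn to about 15° at the transition state and to about 50° after the turn.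

Now the energies.

The measure is gas-phase electronic energy, from the first minimum, unless noted.

I land on a saddle point 16.3 kcal/mol above the start in electronic energy.

The barrier rests on a single initial conformer.

I add the thermal terms and get a free energy barrier of 15.8 kcal/mol at 298 K (low modes after Grimme). Counted from the start, the final form is 2.2 kcal/mol higher in electronic energy. The free energy of the step at 298 K comes to 3.0 kcal/mol. From the final form I read a return barrier of 14.1 kcal/mol in electronic energy.

The potential approximates ωB97M-V/def2-TZVPD.

I add a line to my notes.

Just one of the two paths over the top was calculated.

Now I score the forecaster. On the barrier in electronic energy the forecaster offered 16.5 kcal/mol, which is 0.2 kcal/mol too high. On the end minus the start in electronic energy the forecaster said 5.5 kcal/mol, which is 3.3 kcal/mol too high. For the axis at the transition state the guess, 1.44 Å, equals what was computed.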